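Look at what sits on the reacting atoms in `Br[C:6]#[N+:8][O-:7].CCN(C)[C:5]#[N:3]>>CCN(C)[c:5]1[o:7][n:8][c:6](Br)[n:3]1`. Bromine sits on C6, and C6 is bonded to N8, which carries the positive charge and also the oxygen O7 with the negative one. On the partner, C5 bears a nitrogen with an ethyl and a methyl group, and C5 is triply bonded to N3. What must happen? C6-N3 forms and O7-C5 forms, and the atoms C6, N8, O7, C5 and N3 end up in a ring of five atoms, with bromine still on C6 and that same nitrogen still on C5.

As drawn, from left to right, this step is a 1,3-dipolar cycloaddition of a nitrile oxide to a nitrile.

Now, what do you mean when you say "the barrier" of this step? How high is it, counted from where, and by which method? What happens to the number when the medium changes?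

You need an energy to begin with. Energies are given in electronic energy at ωB97M-V/def2-TZVP//B3LYP-D3(BJ)/def2-SVP in the gas phase, unless something else is named, and a barrier is counted from the separated molecules. How high is the saddle point, then? The calculation gives a barrier in electronic energy above the separated molecules at ωB97M-V/def2-TZVP//B3LYP-D3(BJ)/def2-SVP in the gas phase that comes to 10.7 kcal/mol.

But where does your count start? Two partners can start apart, or from the complex that they form. Start from that complex and you have a barrier in electronic energy above the complex of the two partners at ωB97M-V/def2-TZVP//B3LYP-D3(BJ)/def2-SVP in the gas phase that comes to 17.3 kcal/mol. How far apart do the two zeros lie? Counted from the complex of the two partners the barrier in electronic energy at B3LYP-D3(BJ)/def2-SVP in the gas phase is 8.6 kcal/mol higher than counted from the separated molecules. Keep basis-set superposition in mind: with a double-zeta basis, partners that sit close use each other's basis functions, so the complex and the saddle point both come out a few kcal/mol too low relative to the separated molecules.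

Now keep the geometries fixed. What do you see when only the method changes? The barrier in electronic energy above the separated molecules in the gas phase, always with the saddle point and the minima on both sides as optimised at B3LYP-D3(BJ)/def2-SVP, comes to 7.0 kcal/mol at B3LYP-D3(BJ)/def2-SVP, 5.1 kcal/mol at B3LYP-D3(BJ)/6-31G(d), 9.0 kcal/mol at B3LYP-D3(BJ)/def2-TZVP, 9.3 kcal/mol at PBE0-D3(BJ)/def2-TZVP and 10.7 kcal/mol at ωB97M-V/def2-TZVP.

Take those changes one at a time. Start with the basis set alone: in electronic energy in the gas phase, the change from B3LYP-D3(BJ)/def2-SVP to B3LYP-D3(BJ)/6-31G(d)//B3LYP-D3(BJ)/def2-SVP lowers the barrier, counted from the separated molecules, by 1.9 kcal/mol. Try another basis set: in electronic energy in the gas phase, the change from B3LYP-D3(BJ)/def2-SVP to B3LYP-D3(BJ)/def2-TZVP//B3LYP-D3(BJ)/def2-SVP raises the barrier, counted from the separated molecules, by 2.0 kcal/mol. Then change the functional as well: in electronic energy in the gas phase, the change from B3LYP-D3(BJ)/def2-SVP to PBE0-D3(BJ)/def2-TZVP//B3LYP-D3(BJ)/def2-SVP raises the barrier, counted from the separated molecules, by 2.3 kcal/mol.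

Last comes the medium. Two models of one solvent are on your desk. In the one, going from the gas phase to a conductor-like polarizable continuum model of acetonitrile at B3LYP-D3(BJ)/def2-SVP, in electronic energy, raises the barrier, counted from the separated molecules, by 4.9 kcal/mol. In the other, going from the gas phase to the SMD (solvation model based on density) continuum model of acetonitrile at B3LYP-D3(BJ)/def2-SVP, in electronic energy, raises the barrier, counted from the separated molecules, by 4.4 kcal/mol. A second solvent gets the same treatment. Here, going from the gas phase to a conductor-like polarizable continuum model of toluene at B3LYP-D3(BJ)/def2-SVP, in electronic energy, raises the barrier, counted from the separated molecules, by 2.6 kcal/mol. With its other model, going from the gas phase to the SMD (solvation model based on density) continuum model of toluene at B3LYP-D3(BJ)/def2-SVP, in electronic energy, raises the barrier, counted from the separated molecules, by 2.8 kcal/mol.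

Where does the step lead you? The path ends with a -69.3 kcal/mol reaction energy in electronic energy between the minima at the two ends of the path at ωB97M-V/def2-TZVP//B3LYP-D3(BJ)/def2-SVP in the gas phase. The same step shows a -62.0 kcal/mol reaction energy in electronic energy between the minima at the two ends of the path at B3LYP-D3(BJ)/def2-SVP in the gas phase.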